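`C[O:8][C:9]Cc1cccnc1.C[SiH3:7]`

C9 in `C[O:8][C:9]Cc1cccnc1` has two neighbours as drawn: O8, which carries a methyl group, and a methylene carbon joined to a six-membered pyridine ring. That methylene sits on a ring carbon two bonds away from the ring nitrogen. Si7 in `C[SiH3:7]` has a methyl group and three hydrogens, one of them named H7.

As drawn, from left to right, this step is an insertion of a singlet carbene into the Si-H bond of a hydrosilane.

On the left stand two separate molecules: the carbene, with C9 as its carbene carbon, and methylsilane. On the right stands one molecule, `C[O:8][C@@H:9](Cc1cccnc1)[SiH2:7]C`, and every atom of both reactants appears in it. Two bonds are new on that side: C9-Si7 and C9-H7. One bond is gone: Si7-H7. H7 passes from Si7 to C9. C9 bears no hydrogen on the left; on the right H7 is its only hydrogen. C9 has four neighbours in the product: O8, the methylene carbon, Si7 and the former H7. All four differ, so C9 is a stereocentre, and the product is drawn as one enantiomer. Si7 on that side is bonded to C9, its methyl group and two hydrogens.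

The energies are electronic, in the gas phase; only the level of the energy changes: the geometries are those of B3LYP-D3(BJ)/def2-SVP; each reaction energy is taken between the separate, relaxed molecules of the two sides. From B3LYP-D3(BJ)/def2-SVP to ωB97M-V/def2-TZVP this step's reaction energy goes from -67.6 kcal/mol to -64.7 kcal/mol; that is a shift of +2.9 kcal/mol. Over 39 counted steps of this class, the same change of level shifts the reaction energy by +2.9 kcal/mol in the median, by +1.6 kcal/mol to +3.8 kcal/mol in eight of ten; this step, one of those counted, lies inside that span. For a further step in this class, add 2.9 kcal/mol to its reaction energy at B3LYP-D3(BJ)/def2-SVP to estimate the one at ωB97M-V/def2-TZVP, give or take 1.3 kcal/mol (how far the span above reaches from its median); the margin tells how well the one level can stand in for the other in this class, not how accurate either is. On this step -67.6 kcal/mol plus 2.9 kcal/mol gives -64.7 kcal/mol, which is the value computed at ωB97M-V/def2-TZVP to the tenth.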